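What could the forecaster see? The structures, the bonds that change, the level, the medium and the question asked. It saw no number of the calculation.

Here is the step as drawn: `CC(=O)[C@H:5]1[CH:2]=[CH:1][CH2:9][O:8][S@:3]1=O>>CC(=O)/[CH:5]=[CH:2]\[CH:1]=[CH2:9].O=[S:3]=[O:8]`.

As drawn, from left to right, this step is a retro-hetero-Diels-Alder loss of sulfur dioxide from a sultine to a diene.

I read the ring atom by atom. Six atoms: C5, C2, C1, C9, O8 and S3. C5 carries the acetyl group and is bonded to S3. S3 carries a second oxygen outside the ring. O8 links S3 to C9. C2 and C1 share the ring double bond. Two bonds break: C5-S3 and C9-O8. S3 and O8 leave in sulfur dioxide, and O8-S3 rises to a double bond. The four carbons stay behind as the diene. C5-C2 rises to a double bond. C1-C9 rises to a double bond. C2-C1 drops to a single bond.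

Now the forecaster's reasoning. The forecaster reasoned that the acetyl carbonyl could accept electron density from C5 as C5-S3 loosened. The forecaster expected this to push the barrier somewhat below that of an unsubstituted sultine. It reasoned that losing a small, very stable molecule would lower the free-energy barrier relative to the enthalpic one. The forecaster thought of sulfur bonds as long and soft. It expected C5-S3 to stretch well beyond its resting length. It expected C9-O8 to stretch as well. The forecaster expected both bonds to be partly broken and the diene only partly planarized at the transition state. It concluded that the transition state would be central.

I go to the calculation, one bond at a time. The computed ring has C5-S3 measuring 1.95 Å at the reactant end of the path. The saddle point has C5-S3 measuring 2.49 Å at the transition state. The forecast of 2.45 Å for C5-S3 is 0.04 Å shorter than the calculated value and counts as a hit.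

The carbon-oxygen bond is next. The computed ring has C9-O8 measuring 1.45 Å at the reactant end of the path. The saddle point has C9-O8 measuring 1.94 Å at the transition state. The forecast of 1.95 Å for C9-O8 is 0.01 Å longer than the calculated value and counts as a hit.

Now I need a measure of bonding. By bond order is meant the Wiberg bond order in the IAO basis, by charge the IAO charge, at B3LYP-D3(BJ)/def2-SVP. The saddle point carries C5-S3 with a bond order of 0.31 at the transition state and C9-O8 with a bond order of 0.41. The bonds of the coming diene show C5-C2 with a bond order of 1.36, C1-C9 with a bond order of 1.36 and C2-C1 with a bond order of 1.49. The sulfur dioxide fragment has O8-S3 with a bond order of 1.14. C5-S3 has made 62% of its change in bond order. C9-O8 has made 55% of its change in bond order. The two breaking bonds have made 58% of their change in bond order on average. The computed structure also has a synchronicity of 0.94 at the transition state. The path runs in one stage. The blind forecast that the transition state would be central holds: this is a central transition state.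

Energies remain. Energies are given in free energy (harmonic, 1 atm) at ωB97M-V/def2-TZVP//B3LYP-D3(BJ)/def2-SVP in the gas phase, unless something else is named, and a barrier is counted from the reactant at its lowest located minimum. The transition state computed for this step is the exo one. For the step as a whole, the calculation gives a -9.7 kcal/mol reaction energy in free energy (harmonic, 1 atm) between the separate, relaxed molecules of the two sides at ωB97M-V/def2-TZVP//B3LYP-D3(BJ)/def2-SVP in the gas phase.

How high is the climb? The barrier in free energy (harmonic, 1 atm) above the reactant at its lowest located minimum in the gas phase, always with the saddle point and the minima on both sides as optimised at B3LYP-D3(BJ)/def2-SVP, comes to 17.2 kcal/mol at B3LYP-D3(BJ)/def2-SVP, 26.0 kcal/mol at M06-2X/def2-TZVP, 25.7 kcal/mol at ωB97X-D/6-311+G(d,p), 24.5 kcal/mol at ωB97X-D/def2-TZVP and 25.5 kcal/mol at ωB97M-V/def2-TZVP. The blind forecast of 24.0 kcal/mol for the barrier in free energy (harmonic, 1 atm) above the reactant at its lowest located minimum at ωB97M-V/def2-TZVP//B3LYP-D3(BJ)/def2-SVP in the gas phase lies 1.5 kcal/mol under the calculated value and counts as a hit.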